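Start with the bonds, everyone: in `C[C:7](C#N)=[N+:3]=[N-:8].C[CH:1]=[S:6]>>C[C@@:7]1(C#N)[N:3]=[N:8][C@@H:1](C)[S:6]1` you have to make two new ones, C7-S6 and N8-C1, and C7-N3 drops to a single bond, as does S6-C1. The step drawn here, read from left to right, is a 1,3-dipolar cycloaddition of a diazo compound to a thiocarbonyl group.

Now read the two partners on the drawing. C7 carries a methyl group and a cyano group, and a double bond joins it to N3, which bears the formal positive charge. N8, the end nitrogen, is joined to N3 and bears the formal negative charge. In the other partner, C1 carries a methyl group and a hydrogen, and a double bond joins it to S6. Neither partner holds C7-S6 or N8-C1 yet.

You can trace the drawn ring with your finger: C7 goes to N3, N3 to N8, N8 to C1, C1 to S6, and S6 back to C7. That makes a ring of five atoms, and both formal charges are gone from it. The methyl group and the cyano group stay on C7, and the methyl group and the hydrogen stay on C1. So C7 and S6 are one pair of atoms to watch, and N8 and C1 are the other.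

Two conventions come in now. What follows is electronic energy at B3LYP-D3(BJ)/def2-SVP in the gas phase, with each barrier counted from the complex of the two partners, wherever nothing else is named. Also, by bond order is meant the Wiberg bond order in the IAO basis.

Put your eye on C7-S6 and N8-C1. 2% of the way along the stretch of the path in which the bonds change, the electronic energy at B3LYP-D3(BJ)/def2-SVP in the gas phase lies 2.8 kcal/mol above the complex of the two partners; C7-S6 measures 2.84 Å (bond order 0.06), N8-C1 measures 2.63 Å (0.07).

Where does the transition state lie? The transition state is reached at 41% of the stretch of the path in which the bonds change.

And how high is it? The calculation gives a barrier of 8.3 kcal/mol at B3LYP-D3(BJ)/def2-SVP in the gas phase, in electronic energy, above the complex of the two partners, and beside it stands a barrier of 9.8 kcal/mol at ωB97M-V/def2-TZVP//B3LYP-D3(BJ)/def2-SVP in the gas phase, in electronic energy, above the complex of the two partners.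

Is this transition state early or late? At the transition state the two forming bonds stand, on average, at 32% of their change in bond order; under 40% counts as early and over 60% as late, so it is early; the per cent of the stretch measures something else, the place on the way.

As for the course of the path, the path runs in one stage.

Take C7-S6 and N8-C1 once more, the two bonds that the partners lack. 99% of the way along the stretch of the path in which the bonds change, the electronic energy at B3LYP-D3(BJ)/def2-SVP in the gas phase lies 17.9 kcal/mol below the complex of the two partners; C7-S6 measures 2.00 Å (bond order 0.87), N8-C1 measures 1.50 Å (0.97).

The point at 99% of that stretch is not the path's end: its energy stands 4.1 kcal/mol above the minimum at the product end of the path. The whole step comes with a -22.0 kcal/mol reaction energy at B3LYP-D3(BJ)/def2-SVP in the gas phase, in electronic energy, between the minima at the two ends of the path. On the same geometries the more reliable ωB97M-V/def2-TZVP gives this step a reaction energy of -30.6 kcal/mol.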